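`CC[C:6](C)=[N+:5]=[N-:9].CCOC[C:7]#[CH:1]`

Two new bonds have to be made, C6-C7 and N9-C1, in the step `CC[C:6](C)=[N+:5]=[N-:9].CCOC[C:7]#[CH:1]>>CCOC[C:7]1=[CH:1][N:9]=[N:5][C@@:6]1(C)CC`. C6 is the diazo carbon and carries a methyl and an ethyl group; C7 is the internal alkyne carbon, which bears the ethoxymethyl chain, and C1 is the terminal alkyne carbon, which bears a hydrogen. No bond is drawn as breaking outright. C6-N5 drops to a single bond, and the triple bond C7-C1 is drawn double in the product. The new ring holds five atoms: C6, C7, C1, N9 and N5. How high does the path climb between these two molecules, and how many different numbers can rightly be called its barrier? What does each added term do to that number?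

The step drawn here, read from left to right, is a 1,3-dipolar cycloaddition of a diazo compound to an alkyne.

A height needs a convention, and here energies are given in electronic energy at ωB97M-V/def2-TZVP//B3LYP-D3(BJ)/def2-SVP in the gas phase and a barrier is counted from the separated molecules, unless something else is named. The calculation places the saddle point at a barrier of 12.1 kcal/mol above the separated molecules, in electronic energy at ωB97M-V/def2-TZVP//B3LYP-D3(BJ)/def2-SVP in the gas phase. Zero-point energy is the next term, and the computed value is a barrier of 13.2 kcal/mol above the separated molecules, in electronic energy with zero-point energy at ωB97M-V/def2-TZVP//B3LYP-D3(BJ)/def2-SVP in the gas phase. Seen as a shift, going from electronic energy to electronic energy with zero-point energy at B3LYP-D3(BJ)/def2-SVP in the gas phase raises the barrier, counted from the separated molecules, by 1.1 kcal/mol. Enthalpy comes next, with a barrier of 12.6 kcal/mol above the separated molecules, in enthalpy at ωB97M-V/def2-TZVP//B3LYP-D3(BJ)/def2-SVP in the gas phase. Seen the same way, going from electronic energy to enthalpy at B3LYP-D3(BJ)/def2-SVP in the gas phase moves the barrier, counted from the separated molecules, by 0.5 kcal/mol: the two values count as about the same.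

The free energy of activation is the free-energy difference between the transition state and the reactants in their standard state, the quantity that transition-state theory relates to a rate constant. For this saddle point, the harmonic treatment yields a barrier of 26.4 kcal/mol above the separated molecules, in free energy (harmonic, 1 atm) at ωB97M-V/def2-TZVP//B3LYP-D3(BJ)/def2-SVP in the gas phase. As a shift, going from electronic energy to free energy (harmonic, 1 atm) at B3LYP-D3(BJ)/def2-SVP in the gas phase raises the barrier, counted from the separated molecules, by 14.3 kcal/mol. The low modes are the next choice, and their treatment yields a barrier of 27.0 kcal/mol above the separated molecules, in free energy (low modes after Grimme, 1 atm) at ωB97M-V/def2-TZVP//B3LYP-D3(BJ)/def2-SVP in the gas phase. The standard state is the remaining choice. With the harmonic treatment, the change of standard state brings a barrier of 24.5 kcal/mol above the separated molecules, in free energy (harmonic, 1 M) at ωB97M-V/def2-TZVP//B3LYP-D3(BJ)/def2-SVP in the gas phase. With the low modes treated as well, the saddle point stands at a barrier of 25.1 kcal/mol above the separated molecules, in free energy (low modes after Grimme, 1 M) at ωB97M-V/def2-TZVP//B3LYP-D3(BJ)/def2-SVP in the gas phase.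

Where does the step lead, once the ring is closed? The step has a reaction energy that comes to -57.2 kcal/mol between the minima at the two ends of the path, in electronic energy at ωB97M-V/def2-TZVP//B3LYP-D3(BJ)/def2-SVP in the gas phase. The path shows a reaction energy that comes to -52.8 kcal/mol between the minima at the two ends of the path, in electronic energy at B3LYP-D3(BJ)/def2-SVP in the gas phase.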